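`[H]/[N:1]=[N+:5](/C)[CH-:8]C.[CH4:4]`

C8-C4 and N1-H4 have to be made and C4-H4 has to be broken in `[H]/[N:1]=[N+:5](/C)[CH-:8]C.[CH4:4]>>C[CH:8]([N:5](C)[NH2:1])[CH3:4]`: how far does the barrier of this step depend on the kind of calculation, and what should I allow for on a next step like it?

Sorted by what happens to the bonds, this step stands with steps that start from two molecules, from a public data set, recomputed alike, in which likewise a carbon-carbon bond forms, a hydrogen-nitrogen bond forms, a carbon-hydrogen bond breaks and a nitrogen-nitrogen double bond becomes a single bond. The sorting looks at the changing bonds and at which of them share an atom, at nothing beyond in the molecules; the members hold up to 9 non-hydrogen atoms.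

Take the two molecules in turn. The first reactant, `[H]/[N:1]=[N+:5](/C)[CH-:8]C`, has a three-atom unit at its heart, running N1, N5, C8, with a double bond between N1 and N5. N1 stands at the open end of that unit and bears one hydrogen. N5, in the middle, carries the formal positive charge and a methyl group. C8 carries the formal negative charge, one hydrogen and a methyl group. The second reactant, `[CH4:4]`, is methane, with C4 as its carbon and H4 as the one of its four hydrogens that takes part. Methane is split across the two outer atoms of the unit: H4 lands on N1 and C4 lands on C8. At the saddle point the reacting atoms form a ring of five atoms: C8, C4, H4, N1 and N5. N5-N1 drops to a single bond, and the formal charges at N5 and C8 are gone. In the product, `C[CH:8]([CH3:4])[N:5](C)[NH2:1]`, C8 bears two methyl groups, one of them new, and N1 bears two hydrogens.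

Electronic energies in the gas phase, barriers from the separated molecules; both levels on geometries from B3LYP-D3(BJ)/def2-SVP. Between M06-2X/def2-TZVP and ωB97M-V/def2-TZVP this step's barrier moves by -0.7 kcal/mol: from 43.6 kcal/mol to 42.9 kcal/mol. Over 44 steps of the class, computed alike, that change has a median of -0.9 kcal/mol; its middle eight tenths run from -1.4 kcal/mol to -0.1 kcal/mol: this step lies inside that span. In eight of ten or more of these steps the class's median, added to the barrier at M06-2X/def2-TZVP, gave the barrier at ωB97M-V/def2-TZVP to within 0.8 kcal/mol: on a next step of the class computed alike allow for that much. Taken as it is, this step's barrier at M06-2X/def2-TZVP misses the one at ωB97M-V/def2-TZVP by 0.7 kcal/mol; the sum with the median, 42.7 kcal/mol, is 0.2 kcal/mol off, within the allowance. This step is itself among the 44 steps counted.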